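Let us read the groups off the drawing before anything else. We start from the trifluoromethyl member, `FC(F)(F)[C:1]([CH:5]=[CH2:9])=[CH2:6].C/[N:2]=[CH:8]/C1CC1>>C[N:2]1[CH2:6][C:1](C(F)(F)F)=[CH:5][CH2:9][C@@H:8]1C1CC1`. The methoxy member uses the diene `C=CC(=C)OC`, and the imine is `C/N=C/C1CC1` in both. We follow the exo path in both members.

C9-C8 and C6-N2 are the two bonds that form, and the product carries a ring of six atoms. In the drawing, C5-C1 rises to a double bond, C9-C5 drops to a single bond, C1-C6 drops to a single bond, and C8-N2 drops to a single bond. The group that varies sits on C1. That atom stands in neither forming bond, yet it is joined directly to C6, and C9 is reached from it through C5. N2 carries a methyl group and C8 a cyclopropyl group.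

From these structures one would expect the imine carbon C8 to be the electrophilic end, with C9 as the diene carbon that should pair with it. The forecaster reasoned that a methoxy group on C1 would raise the diene's highest occupied orbital and, mistakenly, that it would concentrate that orbital on C9, when a donor on C1 in fact concentrates it on C6. It argued that a trifluoromethyl group on C1 would do the opposite and pull density out of the diene. The forecaster concluded that the methoxy member would have the lower barrier, and it guessed a size for that gap.

The level is ωB97M-V/def2-TZVP//B3LYP-D3(BJ)/def2-SVP in the gas phase, the energies are given in electronic energy and a barrier is counted from the separated molecules, unless something else is named. The blind forecast that the methoxy member would have the lower barrier does not hold: the barrier in electronic energy above the separated molecules at ωB97M-V/def2-TZVP//B3LYP-D3(BJ)/def2-SVP in the gas phase for the trifluoromethyl member, 17.9 kcal/mol, is lower than that for the methoxy member, 30.6 kcal/mol. As for the size of the gap, the blind forecast of 4.0 kcal/mol for the gap by which the methoxy member would lie below the other, both barriers taken in electronic energy above the separated molecules at ωB97M-V/def2-TZVP//B3LYP-D3(BJ)/def2-SVP in the gas phase, came out 16.7 kcal/mol too large. Setting the two members side by side, the barrier in electronic energy above the separated molecules at ωB97M-V/def2-TZVP//B3LYP-D3(BJ)/def2-SVP in the gas phase of the trifluoromethyl member lies 12.7 kcal/mol below that of the methoxy member.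

Now we go to the board with each transition state, one bond at a time. C6 stands beside C1, and we take up C6-N2 now. In the calculation, C6-N2 at the transition state of the trifluoromethyl member, 1.79 Å, is shorter than that bond at the transition state of the methoxy member, 1.97 Å. Bond orders are Wiberg bond orders in the IAO basis, at B3LYP-D3(BJ)/def2-SVP. For the same bond, the share of its change in bond order that C6-N2 has made at the transition state of the trifluoromethyl member, 57%, is larger than that at the transition state of the methoxy member, 48%.

At the other end of the diene we come to C9-C8, and here C9-C8 at the transition state of the trifluoromethyl member, 2.93 Å, is longer than that bond at the transition state of the methoxy member, 2.27 Å. Turning to its bond order, the share of its change in bond order that C9-C8 has made at the transition state of the trifluoromethyl member, 12%, is smaller than that at the transition state of the methoxy member, 36%.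

Now we look inside one member: at the transition state of the trifluoromethyl member, C6-N2 is further along than C9-C8. Placing each saddle point on its path, the transition state of the trifluoromethyl member is early, and the transition state of the methoxy member is central. We also want to see where the step ends, and there the reaction energy in electronic energy between the separate, relaxed molecules of the two sides at ωB97M-V/def2-TZVP//B3LYP-D3(BJ)/def2-SVP in the gas phase for the trifluoromethyl member, -36.1 kcal/mol, is lower than that for the methoxy member, -31.7 kcal/mol.

Does the C6-N2 distance at the transition state go along with the barrier here?

In this pair the lower barrier in electronic energy above the separated molecules at ωB97M-V/def2-TZVP//B3LYP-D3(BJ)/def2-SVP in the gas phase goes with the shorter C6-N2 distance at the transition state.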